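The bonds to be made and broken stand in the labelled reaction `C[C:2]#[N+:3][O-:6].C/[CH:4]=[N:5]/C>>C[C:2]1=[N:3][O:6][C@@H:4](C)[N:5]1C`. As drawn, from left to right, this step is a 1,3-dipolar cycloaddition of a nitrile oxide to an imine. In the nitrile oxide, C2 carries a methyl group and a triple bond to N3, which bears a formal positive charge and is bonded to O6, the atom with the formal negative charge. In the imine, C4 carries a methyl group and one hydrogen and is double-bonded to N5, which bears the second methyl group. Two new bonds form, C2-N5 and O6-C4, and no bond breaks. C2-N3 drops to a double bond, and N5-C4 drops to a single bond. The product is a ring of five atoms, C2, N3, O6, C4 and N5, and carries no formal charges. Its C4 is a stereocentre, bearing O6, N5, a methyl group and a hydrogen, and is drawn with one configuration. The barriers told here are electronic energies, all at B3LYP-D3(BJ)/def2-SVP; a barrier is counted from the separated molecules; a solvent model enters by single points alone, on the geometries optimised in the gas phase. For this step a barrier of 8.0 kcal/mol in the gas phase stands beside one of 9.0 kcal/mol in a conductor-like polarizable continuum model of toluene, a shift of +1.0 kcal/mol with the change of medium. Across the 73 steps counted in this class, a median shift of +1.1 kcal/mol is found, and a span of +0.4 kcal/mol to +1.7 kcal/mol for eight of ten; this step is one of the counted; it lies within that span. For a further step that belongs to this class, its barrier in the gas phase plus 1.1 kcal/mol stands for the one in the conductor-like model of toluene, plus or minus 0.7 kcal/mol, the farthest that the span runs from its median; such a margin leaves the continuum model's own error aside; the margin of this class is larger than half of its median shift (0.7 kcal/mol against 1.1 kcal/mol): in eight of ten counted steps the barrier shifts the same way, by +0.4 kcal/mol at one end and +1.7 kcal/mol at the other. On the present step 8.0 kcal/mol plus 1.1 kcal/mol comes out at 9.1 kcal/mol, beside 9.0 kcal/mol computed in the conductor-like model of toluene, and that leaves 0.1 kcal/mol, inside the margin; with nothing added the gap would be 1.0 kcal/mol.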